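How far along its path does the saddle point lie in the step `N#C[C:8]#[N+:7][O-:2].COC(=O)[CH:4]=[C:1](C)C>>COC(=O)[C@@H:4]1[C:8](C#N)=[N:7][O:2][C:1]1(C)C`, and does that go with the other steps of its kind?

Start with the bonds that have to be made and broken. Two bonds form, C8-C4 and O2-C1, and no bond breaks outright. C8-N7 drops to a double bond and C4-C1 drops to a single bond, while N7-O2 is drawn as a single bond on both sides of the arrow.

As drawn, from left to right, this step is a 1,3-dipolar cycloaddition of a nitrile oxide to an alkene.

Take the left partner, `N#C[C:8]#[N+:7][O-:2]`. It is a chain of atoms: a cyano group on C8, then C8 triply bonded to N7, then N7 bonded to O2. As drawn, N7 carries the positive formal charge and O2 the negative one. Apart from N7, the cyano group is the only thing attached to C8.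

The other partner, `COC(=O)[CH:4]=[C:1](C)C`, has its double bond between C4 and C1. C4 bears one hydrogen and a methyl ester group, joined through the carbonyl carbon of the ester. C1 bears two methyl groups and no hydrogen. So the two ends of that double bond are different: one end carries the ester, the other end the pair of methyl groups.

Now read the connections across the arrow. C8, the carbon with the cyano group, attaches to C4, the carbon with the ester. O2 attaches to C1, the carbon with the two methyl groups. Each end of the three-atom unit C8, N7, O2 thus meets one end of the double bond.

The product, `COC(=O)[C@@H:4]1[C:8](C#N)=[N:7][O:2][C:1]1(C)C`, has a five-membered ring, running C4, C8, N7, O2, C1 and back to C4. In it, C8 keeps the cyano group and has its double bond to N7. C4 keeps its hydrogen and the ester group and is drawn as a stereocentre. C1 keeps both methyl groups and is bonded to O2 and C4 as well. The formal charges on N7 and O2 are gone from the drawing.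

C8-C4 and O2-C1 form in the same step. At the saddle point the reacting atoms C8, N7, O2, C1 and C4 form a ring of five atoms.

Energies are electronic, at B3LYP-D3(BJ)/def2-SVP in the gas phase, counted from the complex of the two partners; how far a bond has come means the share made of its change in Wiberg bond order between the path's two ends. 16.0 kcal/mol is the barrier, -32.0 kcal/mol the reaction energy. At the saddle point C8-C4 measures 2.24 Å (bond order 0.27) and O2-C1 measures 2.35 Å (bond order 0.19). There the two forming bonds have come 25% of their way on the mean; in its class, 1,461 steps computed alike, the median is 26% and eight of ten lie between 21% and 31%: this step lies inside that span. Of these steps the half with a reaction energy of -34.6 kcal/mol or under has its saddle points at a median of 24%, the other half at 29%: in this class the bonds have come less far at the saddle points of the more downhill steps; this step is of the less downhill half. Three classes, computed alike and ordered by their median reaction energies, each with that median and, behind it, the median of how far the bonds have come at its saddle points: this step's own class, 1,461 steps: -34.6 kcal/mol, 26%; 614 steps of the kind a hetero-Diels-Alder reaction of a diene with a heterodienophile: -15.4 kcal/mol, 43%; 632 steps of the kind an electrocyclic ring opening of a cyclobutenone to a vinylketene: -1.5 kcal/mol, 59%. A next step of this step's class has 5 points to allow for around the class's median: eight of ten or more of its steps keep within that; less far the more downhill that next step is. With the geometries unchanged, a better level, ωB97M-V/def2-TZVP, gives this step a reaction energy of -45.3 kcal/mol. At ωB97M-V/def2-TZVP the median reaction energy for this step's class would be about -45 kcal/mol in place of -34.6 kcal/mol.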